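Start with the drawing, and look at the groups around the reacting atoms: `C[S@+:8]([CH-:3]C#N)[CH:4]1CCC[CH2:2]1>>C[S:8][CH2:3]C#N.C1C[CH:4]=[CH:2]C1`. What sits where? S8 carries a positive formal charge and bears a methyl group. C3 is bonded to S8, carries a negative formal charge and bears the cyano group. C4 is the ring carbon on S8, and its neighbour C2 holds H2. The ring as drawn has five carbon atoms. Which bonds must change? H2-C3 forms, H2-C2 breaks, C4-S8 breaks, and C2-C4 rises to a double bond.

As drawn, from left to right, this step is an alpha',beta elimination of a free sulfonium ylide over five centres, the ylide carbon taking the beta hydrogen, giving an alkene and a sulfide.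

What would you expect from these structures alone? The forecaster reasoned that the cyano group would spread the negative charge of C3 and make C3 a weaker base. The forecaster expected a weaker base to take H2 less eagerly, which should push the barrier up. The forecaster argued that neutralizing the separated charges should release energy. It expected the new H2-C3 bond and the new pi bond to outweigh the weak C4-S8 bond and the H2-C2 bond. The forecaster thought that the lost stabilization at C3 would temper this gain, but the step should still be clearly downhill.

How high is the barrier, then? You need the terms of the answer first. Unless something else is named, an energy here is an electronic energy at ωB97M-V/def2-TZVP on geometries from B3LYP-D3(BJ)/def2-SVP in the gas phase and a barrier is counted from the reactant at its lowest located minimum. For this saddle point, the calculation gives a 26.0 kcal/mol barrier at ωB97M-V/def2-TZVP//B3LYP-D3(BJ)/def2-SVP in the gas phase, in electronic energy, above the reactant at its lowest located minimum. The blind forecast of 26.0 kcal/mol for the barrier in electronic energy above the reactant at its lowest located minimum at ωB97M-V/def2-TZVP//B3LYP-D3(BJ)/def2-SVP in the gas phase turned out exactly right, which counts as a hit.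

What happens when you leave the bare electronic energy behind? Zero-point energy is the energy that the vibrations of a structure keep even in their lowest state. Include it and you have a 22.7 kcal/mol barrier at ωB97M-V/def2-TZVP//B3LYP-D3(BJ)/def2-SVP in the gas phase, in electronic energy with zero-point energy, above the reactant at its lowest located minimum. Enthalpy comes next, with a 22.5 kcal/mol barrier at ωB97M-V/def2-TZVP//B3LYP-D3(BJ)/def2-SVP in the gas phase, in enthalpy, above the reactant at its lowest located minimum.

Now go on to free energy. Here you find a 23.0 kcal/mol barrier at ωB97M-V/def2-TZVP//B3LYP-D3(BJ)/def2-SVP in the gas phase, in free energy (harmonic, 1 atm), above the reactant at its lowest located minimum. Seen as a shift, going from electronic energy to free energy (harmonic, 1 atm) at B3LYP-D3(BJ)/def2-SVP in the gas phase lowers the barrier, counted from the reactant at its lowest located minimum, by 3.0 kcal/mol. And the low modes? Their treatment brings a 22.7 kcal/mol barrier at ωB97M-V/def2-TZVP//B3LYP-D3(BJ)/def2-SVP in the gas phase, in free energy (low modes after Grimme, 1 atm), above the reactant at its lowest located minimum. What about the standard state? The harmonic treatment then gives a 23.0 kcal/mol barrier at ωB97M-V/def2-TZVP//B3LYP-D3(BJ)/def2-SVP in the gas phase, in free energy (harmonic, 1 M), above the reactant at its lowest located minimum. The low-mode treatment gives a 22.7 kcal/mol barrier at ωB97M-V/def2-TZVP//B3LYP-D3(BJ)/def2-SVP in the gas phase, in free energy (low modes after Grimme, 1 M), above the reactant at its lowest located minimum.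

Where does the step lead? The step has a reaction energy of -16.7 kcal/mol at ωB97M-V/def2-TZVP//B3LYP-D3(BJ)/def2-SVP in the gas phase, in electronic energy, between the minima at the two ends of the path. The calculation also holds a reaction energy of -19.6 kcal/mol at B3LYP-D3(BJ)/def2-SVP in the gas phase, in electronic energy, between the minima at the two ends of the path. The products bring a reaction energy of -12.0 kcal/mol at ωB97M-V/def2-TZVP//B3LYP-D3(BJ)/def2-SVP in the gas phase, in electronic energy, between the separate, relaxed molecules of the two sides. The blind forecast of -27.0 kcal/mol for the reaction energy in electronic energy between the separate, relaxed molecules of the two sides at ωB97M-V/def2-TZVP//B3LYP-D3(BJ)/def2-SVP in the gas phase turned out 15.0 kcal/mol too low.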